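`CC[N+:3](=[CH2:7])[O-:2].c1coc(C[C:4]#[CH:5])n1`

The nitrone carries an ethyl group on N3, and that same nitrogen holds the oxygen O2 and the methylene end C7. In the alkyne, C5 is the terminal carbon with its hydrogen, while C4 bears a methylene link to a five-membered ring with one oxygen and one nitrogen in it. The reaction as drawn is `CC[N+:3](=[CH2:7])[O-:2].c1coc(C[C:4]#[CH:5])n1>>CC[N:3]1[CH2:7][C:4](Cc2ncco2)=[CH:5][O:2]1`. As drawn, from left to right, this step is a 1,3-dipolar cycloaddition of a nitrone to an alkyne.

What has to change? Two bonds form, C7-C4 and O2-C5. C7-N3 drops to a single bond, and C4-C5 drops to a double bond. The product holds a new five-membered ring of N3, C7, C4, C5 and O2, with the ethyl group on N3 and the side chain on C4.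

Where was the saddle point found? It was optimised, with the minima on both sides, at B3LYP-D3(BJ)/def2-SVP in gas phase. There the reacting atoms form a ring of five atoms. Two questions are open: how high is the barrier at each level, and how far does each value lie from the value at the level of the geometry?

Unless the sentence names something else, read every energy as electronic energy at B3LYP-D3(BJ)/def2-SVP in the gas phase and every barrier as measured from the complex of the two partners. For this saddle point the calculation finds a barrier that comes to 15.7 kcal/mol in electronic energy above the complex of the two partners at B3LYP-D3(BJ)/def2-SVP in the gas phase.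

What do the single points give? With the dispersion term left out, the first of them yields a barrier that comes to 17.0 kcal/mol in electronic energy above the complex of the two partners at B3LYP/def2-SVP//B3LYP-D3(BJ)/def2-SVP in the gas phase. The next one, with another basis set, yields a barrier that comes to 16.6 kcal/mol in electronic energy above the complex of the two partners at B3LYP/6-31G(d)//B3LYP-D3(BJ)/def2-SVP in the gas phase. Another basis set, with the dispersion term included, leads to a barrier that comes to 18.6 kcal/mol in electronic energy above the complex of the two partners at B3LYP-D3(BJ)/def2-TZVP//B3LYP-D3(BJ)/def2-SVP in the gas phase. Two further levels remain. The first of these comes out with a barrier that comes to 17.8 kcal/mol in electronic energy above the complex of the two partners at M06-2X/6-31G(d)//B3LYP-D3(BJ)/def2-SVP in the gas phase. The second comes out with a barrier that comes to 20.3 kcal/mol in electronic energy above the complex of the two partners at ωB97X-D/6-311+G(d,p)//B3LYP-D3(BJ)/def2-SVP in the gas phase.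

What about the whole step from end to end? The level of the geometry has a -41.9 kcal/mol reaction energy in electronic energy between the minima at the two ends of the path at B3LYP-D3(BJ)/def2-SVP in the gas phase. In the same order as before, the single points start with a -41.8 kcal/mol reaction energy in electronic energy between the minima at the two ends of the path at B3LYP/def2-SVP//B3LYP-D3(BJ)/def2-SVP in the gas phase. Next stands a -43.9 kcal/mol reaction energy in electronic energy between the minima at the two ends of the path at B3LYP/6-31G(d)//B3LYP-D3(BJ)/def2-SVP in the gas phase. Then comes a -36.8 kcal/mol reaction energy in electronic energy between the minima at the two ends of the path at B3LYP-D3(BJ)/def2-TZVP//B3LYP-D3(BJ)/def2-SVP in the gas phase. The calculation continues with a -47.6 kcal/mol reaction energy in electronic energy between the minima at the two ends of the path at M06-2X/6-31G(d)//B3LYP-D3(BJ)/def2-SVP in the gas phase. The last entry is a -41.9 kcal/mol reaction energy in electronic energy between the minima at the two ends of the path at ωB97X-D/6-311+G(d,p)//B3LYP-D3(BJ)/def2-SVP in the gas phase.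

How far does each barrier lie from the level of the geometry? Beginning with the dispersion term, at B3LYP-D3(BJ)/def2-SVP, in electronic energy, the D3(BJ) dispersion term lowers the barrier, counted from the complex of the two partners, by 1.3 kcal/mol. Next, from B3LYP-D3(BJ)/def2-SVP to B3LYP/6-31G(d)//B3LYP-D3(BJ)/def2-SVP the barrier, counted from the complex of the two partners, moves by 0.9 kcal/mol: the two values count as about the same; both barriers are in electronic energy in the gas phase. Then, from B3LYP-D3(BJ)/def2-SVP to B3LYP-D3(BJ)/def2-TZVP//B3LYP-D3(BJ)/def2-SVP the barrier, counted from the complex of the two partners, rises by 2.9 kcal/mol; both barriers are in electronic energy in the gas phase. For the next level, from B3LYP-D3(BJ)/def2-SVP to M06-2X/6-31G(d)//B3LYP-D3(BJ)/def2-SVP the barrier, counted from the complex of the two partners, rises by 2.1 kcal/mol; both barriers are in electronic energy in the gas phase. Finally, from B3LYP-D3(BJ)/def2-SVP to ωB97X-D/6-311+G(d,p)//B3LYP-D3(BJ)/def2-SVP the barrier, counted from the complex of the two partners, rises by 4.6 kcal/mol; both barriers are in electronic energy in the gas phase.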